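Notes to self on the formyl shift in `[H]/N=C(C=O)\C=C/N`. What the forecaster could see: the two drawn structures, the bonds that change, the level and the medium. What it could not see: any number from the calculation.

Structures first. The labelled reaction is `[H]/[N:7]=[C:3]([CH:2]=O)\[CH:1]=[CH:4]/N>>N[CH:4]([CH:2]=O)[CH:1]=[C:3]=[NH:7]`. C2 is the aldehyde carbon, and in the reactant it hangs on C3, the carbon that is double-bonded to N7. C3 is joined to C1, and C1 is double-bonded to C4, which carries the amino group. In the product `[NH:7]=[C:3]=[CH:1][CH:4](N)[CH:2]=O` the aldehyde carbon sits on C4. C3-C2 breaks and C2-C4 forms. C2 is the migrating atom at both ends, and C1 is the carbon it passes over. At the saddle point C2, C3, C1 and C4 form a ring of four atoms, with N7 outside it.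

Now the forecast, retold briefly. The forecaster mistakenly reasoned that the amino group should make C4 a nucleophilic end, ready to attack the carbonyl carbon C2, though in an enamine the nucleophilic carbon is the far one, here C1. It reasoned that N7 could take up the electron pair of the breaking bond, which is probably also mistaken: as drawn, N7 keeps its double bond and that pair ends up between C3 and C1. The forecaster thought that this supposed push and pull would make the shift cheaper than an unassisted carbon shift. It still expected a costly step, since the four-centre bridging arrangement should give poor orbital overlap. The forecaster argued that the reactant would be the conjugated partner and that the product would give this conjugation up at C4. On those grounds it expected a saddle point that looks like the product. For the geometry it expected the new bond to be fairly short already, and it expected the breaking bond to be stretched somewhat beyond that.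

On to the calculation, geometry first. For reference, the optimised minima have C3-C2 at 1.51 Å at the reactant end of the path and C2-C4 at 1.53 Å at the product end of the path. The saddle point is characterised by a single imaginary frequency of 742i cm-1. In the optimised saddle point the new contact is C2-C4 at 2.09 Å at the transition state. The forecast of 1.95 Å for C2-C4 is 0.14 Å shorter than the calculated value and counts as a hit. The bond being given up is C3-C2 at 2.07 Å. For this second distance, the forecast of 2.05 Å for C3-C2 is 0.02 Å shorter than the calculated value and counts as a hit. Side by side, C2-C4 at the transition state, 2.09 Å, and C3-C2, 2.07 Å, are about the same. In the mode itself, of the stretching of the two forming and breaking bonds in the imaginary mode, C3-C2 makes up 52%.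

Next question: how far has each bond come? A convention for everything below: charges are IAO charges and bond orders are Wiberg bond orders in the IAO basis, at B3LYP-D3(BJ)/def2-SVP. The two contacts of C2 appear as C2-C4 with a bond order of 0.35 at the transition state and C3-C2 with a bond order of 0.35. The backbone has C3-C1 with a bond order of 1.25 and C1-C4 with a bond order of 1.23, and outside the ring stands C3-N7 with a bond order of 2.06. In terms of progress, C2-C4 stands at 38% of its change in bond order, and C3-C2 stands at 66% of its change in bond order. On average the two forming and breaking bonds stand at 52% of their change in bond order. Regarding where the saddle point sits on the path, the blind forecast that the transition state would be late does not hold: this is a central transition state. Also worth noting: along the path the bonds change in one stage.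

Charges on the migrating carbon and its target, for later use. C2 carries a charge of 0.26 e on C2 at the reactant end of the path and a charge of 0.21 e on C2 at the transition state. C4 carries a charge of 0.02 e on C4 at the reactant end of the path and a charge of -0.09 e on C4 at the transition state.

Last, the energies. The convention: unless something else is named, an energy here is an electronic energy at M06-2X/def2-TZVP on geometries from B3LYP-D3(BJ)/def2-SVP in the gas phase, and a barrier is counted from the minimum at the reactant end of the path. The two ends of the path are separated by a reaction energy of 17.6 kcal/mol in electronic energy between the minima at the two ends of the path at M06-2X/def2-TZVP//B3LYP-D3(BJ)/def2-SVP in the gas phase. How high is the climb? Checking the other functionals, I find a barrier in electronic energy above the minimum at the reactant end of the path at B3LYP-D3(BJ)/def2-SVP in the gas phase that comes to 83.2 kcal/mol. A second check yields a barrier in electronic energy above the minimum at the reactant end of the path at ωB97M-V/def2-TZVP//B3LYP-D3(BJ)/def2-SVP in the gas phase that comes to 81.2 kcal/mol. The reference value is a barrier in electronic energy above the minimum at the reactant end of the path at M06-2X/def2-TZVP//B3LYP-D3(BJ)/def2-SVP in the gas phase that comes to 79.1 kcal/mol. The blind forecast of 38.0 kcal/mol for the barrier in electronic energy above the minimum at the reactant end of the path at M06-2X/def2-TZVP//B3LYP-D3(BJ)/def2-SVP in the gas phase lies 41.1 kcal/mol under the calculated value.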